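`Clc1ccccc1[N:5]=[N+:8]=[N-:7].C/[CH:4]=[CH:1]\C=O`

Start with the ring of five atoms in which the bonds change, N5, N8, N7, C4 and C1, and read it off the reaction as drawn: `Clc1ccccc1[N:5]=[N+:8]=[N-:7].C/[CH:4]=[CH:1]\C=O>>C[C@H:4]1[N:7]=[N:8][N:5](c2ccccc2Cl)[C@H:1]1C=O`. The step drawn here, read from left to right, is a 1,3-dipolar cycloaddition of an azide to an alkene. Partner A is `[N-:7]=[N+:8]=[N:5]c1ccccc1Cl`, which bears N5, N7 and N8, and partner B is `C/[CH:4]=[CH:1]\C=O`, which bears C1 and C4.

Now walk round the ring. N5 carries the chlorophenyl ring, C1 carries the carbonyl group, and C4 carries the methyl group. Which bonds are new? N5-C1 forms and N7-C4 forms, and these two close the ring. What gives way? C1-C4 drops to a single bond, and N5-N8 drops to a single bond. You can see that C1 and C4 carry different groups, and that N5 and N7 differ too. So ask yourself: do the two new bonds stand at the same stage at the saddle point? And does the path pass through an intermediate? The path runs in one stage.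

Go to the transition state. How long are the new bonds there? The optimised structure has lengths of 2.18 Å for N5-C1 and 1.99 Å for N7-C4 at the transition state, with a single imaginary frequency of 388i cm-1. For comparison, the finished ring has an N5-C1 distance of 1.46 Å at the product end of the path and an N7-C4 distance of 1.49 Å.

How far has each bond come? The charges are IAO charges and the bond orders are of Wiberg's kind, in the IAO basis, at B3LYP-D3(BJ)/def2-SVP. At the transition state, N5-C1 is less advanced than N7-C4. In numbers, N5-C1 stands at 31% of its change in bond order at the transition state, and N7-C4 stands at 46% of its change in bond order. Across the ring, the two forming bonds have made 38% of their change in bond order on average, and this is an early transition state. The calculation assigns a synchronicity of 0.80 at the transition state.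

Which partner gives electrons? At this point you find a net charge of -0.02 e on partner A at the transition state and a net charge of 0.02 e on partner B at the transition state.

Now the energies. Unless the sentence names something else, read every energy as enthalpy at M06-2X/def2-TZVP on geometries from B3LYP-D3(BJ)/def2-SVP in the gas phase and every barrier as measured from the complex of the two partners. What does it cost to bend each partner into shape? The electronic distortion energy of partner A at B3LYP-D3(BJ)/def2-SVP in the gas phase, 23.9 kcal/mol, is larger than that of partner B, 9.5 kcal/mol. What do the bent partners get back from each other? The calculation finds an electronic interaction energy of -21.9 kcal/mol between the two distorted partners at the transition state at B3LYP-D3(BJ)/def2-SVP in the gas phase.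

How high is the barrier, then? The calculation gives a 25.2 kcal/mol barrier in enthalpy above the complex of the two partners at M06-2X/def2-TZVP//B3LYP-D3(BJ)/def2-SVP in the gas phase. And where does the step end? It closes with a reaction energy that comes to -14.8 kcal/mol in enthalpy between the minima at the two ends of the path at M06-2X/def2-TZVP//B3LYP-D3(BJ)/def2-SVP in the gas phase.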